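Which bonds have to be made and broken in `C1COC([c:6]2[n:8][n:10][cH:2][n:1][n:3]2)O1.C[C:4]#[CH:9]>>C[C:4]1=[CH:9][C@@H:2]2[N:10]=[N:8][C@@:6]1(C1OCCO1)[N:3]=[N:1]2`, named by their atom labels, and what margin belongs on a further step of this class?

The step drawn here, read from left to right, is a Diels-Alder reaction of an azine with an alkyne.

Two bonds form, C2-C9 and C6-C4, and no pair of bonded atoms loses its connection. The azine is a six-membered ring of four nitrogens and two carbons, running C6, N8, N10, C2, N1, N3. C2 carries a hydrogen. C6 carries a dioxolane ring, a five-membered ring of two oxygens and three carbons, attached through the carbon between its two oxygens. The alkyne is propyne: C9 is its terminal carbon and carries a hydrogen, C4 carries a methyl group, and C9-C4 is a triple bond. C4 therefore bonds to the ring carbon with the dioxolane, and C9 to the ring carbon with the hydrogen. The product is one bicyclic molecule with C2 and C6 as bridgehead carbons, each bonded to four neighbours. Three two-atom bridges link them: N1-N3, N10-N8 and C9-C4, all drawn as double bonds. C2-N1, C2-N10, N3-C6 and N8-C6 are drawn as single bonds.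

The energies are electronic, in the gas phase; the geometries come from B3LYP-D3(BJ)/def2-SVP and stay the same at both levels; by reaction energy is meant the difference between the separate, relaxed molecules of the two sides. The reaction energy of this step is -37.6 kcal/mol at M06-2X/def2-TZVP, -40.5 kcal/mol at ωB97M-V/def2-TZVP, a shift of -2.9 kcal/mol. Among the 182 steps counted for this class, the shift has its median at -3.1 kcal/mol; -4.0 kcal/mol to -2.2 kcal/mol holds eight of ten; this step is among those counted and lies inside that span. With a further step of this class in hand, the estimate of the reaction energy at ωB97M-V/def2-TZVP is the value at M06-2X/def2-TZVP less 3.1 kcal/mol, usually to within 0.9 kcal/mol, that span's farthest reach from its median; what the margin covers is the shift's spread among the counted steps, not the error of either level. This step by the rule: -37.6 kcal/mol less 3.1 kcal/mol comes to -40.7 kcal/mol, where ωB97M-V/def2-TZVP gives -40.5 kcal/mol; the difference, 0.2 kcal/mol, is inside the margin; without the median shift the two values lie 2.9 kcal/mol apart.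

How often such an estimate holds was counted on some computed cases of the class; for further cases it may hold less often.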